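`[CH:6]#[N+:5][CH2-:8].C[C:3]#[C:1]c1cccc(Cl)c1`

Bonds to make: C6-C3 and C8-C1; bonds to break outright: none. The step as drawn is `[CH:6]#[N+:5][CH2-:8].C[C:3]#[C:1]c1cccc(Cl)c1>>C[C:3]1=[C:1](c2cccc(Cl)c2)[CH2:8][N:5]=[CH:6]1`. As drawn, from left to right, this step is a 1,3-dipolar cycloaddition of a nitrile ylide to an alkyne. The ylide is a chain of three heavy atoms: C6 bears one hydrogen and a triple bond to N5, N5 carries the formal plus charge, and C8 is a methylene end with the formal minus charge. The alkyne has its triple bond between C3 and C1; C3 carries a methyl group, and C1 a phenyl ring with a chlorine meta to the point of attachment. The product is one neutral molecule with a five-membered ring made of C3, C1, C8, N5 and C6. C6-C3 closes one side of that ring and C8-C1 the other. C3-C1 is a double bond on the product side, where the alkyne had a triple bond. N5 is joined to C6 by a double bond and to C8 by a single bond in the product, and both formal charges are gone. The new C6-C3 bond is a single bond between the two double bonds of the ring, and C8 is the ring's one saturated carbon. The class is one in which two molecules become one; a single level serves throughout, B3LYP-D3(BJ)/def2-SVP in the gas phase, for geometries and harmonic frequencies too; both reaction energies are differences between the separate, relaxed molecules of the two sides, product side less reactant side; 298.15 K, every species an ideal gas at 1 atm. The correction of this step is +20.3 kcal/mol: its reaction energy is -89.8 kcal/mol in electronic energy and -69.5 kcal/mol in free energy. Two molecules end as one, so free motion has turned into vibration: the entropy term alone comes to +15.9 kcal/mol; zero-point energy and thermal enthalpy make up the other +4.4 kcal/mol of the correction. Class aside, over 22,021 computed steps in which two molecules become one, none larger than 28 non-hydrogen atoms, the corrections centre on a median of +18.1 kcal/mol, with four in five between +16.1 kcal/mol and +19.7 kcal/mol; a step of an unknown class can go by this: add 18.1 kcal/mol to its electronic reaction energy, give or take 2.0 kcal/mol. That count is mostly of cycloadditions, though, and a whole class of any kind can lie outside its margin, often at about 15 kcal/mol. Set apart as this class, 296 counted steps show a median correction of +19.5 kcal/mol, with +18.7 kcal/mol to +20.5 kcal/mol for four in five; this step lies inside that range. The reaction energy in free energy of a further step of this class is estimated by its electronic reaction energy plus 19.5 kcal/mol, the margin being 1.0 kcal/mol, as far as that range reaches from the median; both margins are on the correction between the two kinds of energy, neither on the level's own error. Worked on this step, the rule by the count of molecules gives -71.7 kcal/mol; computed: -69.5 kcal/mol; 2.2 kcal/mol apart, outside the count's margin of 2.0 kcal/mol. By the class's median, -89.8 kcal/mol plus 19.5 kcal/mol, the estimate for this step is -70.3 kcal/mol: a gap of 0.8 kcal/mol to the computed -69.5 kcal/mol, inside the class's margin of 1.0 kcal/mol; here the class's rule comes nearer.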